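The reactant `C[C@@H:7]([OH:3])CC#N` is an alcohol whose carbinol carbon C7 carries four different neighbours: a methyl group, a methylene group that leads on to a cyano group, the hydrogen H7 and the hydroxyl oxygen O3, which in turn bears H3. Written with labels, the step is `C[C@H:7](CC#N)[OH:3]>>C[C:7](CC#N)=[O:3].[H][H]`. Two bonds to hydrogen break, C7-H7 and O3-H3. One bond forms, H7-H3, and the two hydrogens depart as `[H][H]`. The bond C7-O3 rises to a double bond, which leaves the ketone `C[C:7](=[O:3])CC#N`. The reacting atoms C7, H7, H3 and O3 make up a ring of four atoms at the transition state. Neither the methyl group nor the cyanomethyl group takes part in any of the listed bond changes.

From the structures alone, a forecaster reasoned as follows. A four-centre loss of hydrogen was thought to be constrained by its orbitals, so the forecaster expected a high barrier. The forecaster judged that the two substituents on C7 would shift that barrier only slightly. The forecaster pictured the carbon-hydrogen bond as the weaker and more polarisable of the two breaking bonds, and it reasoned that this bond would have to stretch most to bring H7 toward H3. The hydroxyl hydrogen was thought to be nearly in position already, so the forecaster expected C7-H7 to change before O3-H3. The forecaster assumed an endothermic reaction and a carbonyl group largely formed at the saddle point, so it expected a late transition state. With both bond breakings pictured as passing over the same saddle without an intermediate, the path should run in a single stage.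

Two conventions are needed for what comes next. Throughout, by bond order is meant the Wiberg bond order in the IAO basis, by charge the IAO charge. For the heights along the path, energies are given in electronic energy at B3LYP-D3(BJ)/def2-SVP in the gas phase, unless something else is named, and a barrier is counted from the minimum at the reactant end of the path.

The path is followed here from the reactant end, and the quantities to watch are the separation of H7 and H3 and the two bonds that hold these hydrogens to the heavy atoms. Near the start of the stretch, at 4% of the stretch of the path in which the bonds change the electronic energy at B3LYP-D3(BJ)/def2-SVP in the gas phase is 38.8 kcal/mol above the minimum at the reactant end of the path, with H7-H3 at 1.45 Å (bond order 0.01), C7-H7 at 1.25 Å (0.87), O3-H3 at 1.00 Å (0.76).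

The next question is where the top of the profile lies and how high it is. In the calculation, the transition state comes at 44% of the stretch of the path in which the bonds change. The climb to that point is a barrier in electronic energy above the minimum at the reactant end of the path at B3LYP-D3(BJ)/def2-SVP in the gas phase that comes to 86.6 kcal/mol. A single-point treatment on the same geometries yields a barrier in electronic energy above the minimum at the reactant end of the path at ωB97M-V/def2-TZVP//B3LYP-D3(BJ)/def2-SVP in the gas phase that comes to 89.0 kcal/mol. Concerning the height, the blind forecast of 80.0 kcal/mol for the barrier in electronic energy above the minimum at the reactant end of the path at B3LYP-D3(BJ)/def2-SVP in the gas phase came out 6.6 kcal/mol too low. On the location of the saddle point, the blind forecast that the transition state would be late does not hold: judged by how far the bond changes have come, the transition state is central.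

How do the three bonds to hydrogen stand relative to one another at the saddle point? The computed bond orders say that at the transition state, C7-H7 is further along than H7-H3, and O3-H3 is further along than H7-H3 at the transition state. As for the sequence of the two breaking bonds, the blind forecast that C7-H7 would change before O3-H3 along the path stays open: the calculation does not settle it. The forecast that the path would run in one stage holds: the path runs in one stage.

What remains is to look at the hydrogen pair and its residual contacts to C7 and O3 toward the product end, where at 87% of the stretch of the path in which the bonds change the electronic energy at B3LYP-D3(BJ)/def2-SVP in the gas phase is 52.9 kcal/mol above the minimum at the reactant end of the path, with H7-H3 at 0.76 Å (bond order 0.81), C7-H7 at 1.84 Å (0.04), O3-H3 at 1.82 Å (0.00).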